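Notes to self on this step. Start at the reactant end of the path, before any bond has started to change, with the one molecule on the left of this line: `C[C:7]1=[C:3](Br)[C@@H:5]2[O:10][C:11](=O)[C@@:4]1(C(F)(F)F)[CH:9]=[CH:6]2>>O=[C:11]=[O:10].C[c:7]1[c:4](C(F)(F)F)[cH:9][cH:6][cH:5][c:3]1Br`. The step drawn here, read from left to right, is a retro-Diels-Alder loss of carbon dioxide from the bicyclic adduct of a 2-pyrone and an alkyne.

Walk the left side atom by atom. C4 and C5 are the two ring-junction carbons, and three two-atom links join them. One link is C7 and C3, joined by a double bond, with C7 on C4 and C3 on C5. The second is C9 and C6, also joined by a double bond, with C9 on C4 and C6 on C5. The third is the lactone link: C4 carries the carbonyl carbon C11, C11 carries the ring oxygen O10, and O10 is bonded to C5. Each ring of the drawn molecule has six atoms, and the all-carbon ring runs C4, C7, C3, C5, C6, C9.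

Now what the reacting atoms bear. C4 has no hydrogen, and its fourth bond goes to a trifluoromethyl group. C5 carries one hydrogen. Next to C4 stands C7 with a methyl group, and next to C5 stands C3 with a bromine atom. C9 and C6 each carry one hydrogen, and C11 carries its carbonyl oxygen.

Which bonds go? Two break: C4-C11 and C5-O10. No new bond joins atoms that were apart on the left. Cutting those two releases the whole lactone link as one unit. C11 keeps both of its oxygens, O10-C11 rises to a double bond, and that unit is the carbon dioxide on the right. What stays behind is the all-carbon ring, now drawn as a benzene ring with the same six atoms in the same sequence. Its groups stay where they were: trifluoromethyl on C4, methyl on C7, bromine on C3. The methyl carbon therefore stands between the other two substituted ring carbons, and C5, C6 and C9 each keep their one hydrogen. One molecule goes in and two come out.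

The question for the path: how far have C4-C11 and C5-O10 come at the saddle point?

Counted from the minimum at the reactant end of the path, the energies are electronic, at B3LYP-D3(BJ)/def2-SVP in the gas phase; how far a bond has come is measured by the share made of its change in Wiberg bond order from end to end of the path. 15.9 kcal/mol is the barrier, -53.0 kcal/mol the reaction energy. The saddle point in numbers: C4-C11 1.81 Å (bond order 0.60) and C5-O10 1.91 Å (bond order 0.44). 41%: so far, on the mean, the two breaking bonds have come at the saddle point; over 372 steps of the class, computed alike, the median is 39%, and the middle eight tenths run from 36% to 41%: this step lies at the upper edge of that span, within a point of its end. Halved at the median of their reaction energies, -53.4 kcal/mol, these steps show a median of 39% at the saddle points of the more downhill half and of 39% in the other half: within a point of each other: in this class the two halves do not part; this step is of the less downhill half. Three classes, computed alike and ordered by their median reaction energies, each with that median and, behind it, the median of how far the bonds have come at its saddle points: this step's class, 372 steps: -53.4 kcal/mol, 39%; a Diels-Alder reaction of a 2-pyrone with an alkene, 181 steps: -14.4 kcal/mol, 40%; a [2,3]-sigmatropic rearrangement of a propargylic sulfenate to an allenyl sulfoxide, 78 steps: +4.1 kcal/mol, 50%. Over the steps of this step's class the bond in C4-C11's place is the further along at the saddle point in 0 of every 100, the one in C5-O10's place in 83; in 17 the two are level or no call can be made; in this step C5-O10 is the further along. Within 3 points of the median of this step's class: there lie eight of ten or more of its steps, and so much a next step of the class has to allow for. At the more reliable ωB97M-V/def2-TZVP the median reaction energy for the Diels-Alder reaction of a 2-pyrone with an alkene would be about -21 kcal/mol in place of -14.4 kcal/mol. At ωB97M-V/def2-TZVP the median reaction energy for the [2,3]-sigmatropic rearrangement of a propargylic sulfenate to an allenyl sulfoxide would be about -4 kcal/mol in place of +4.1 kcal/mol, so over half of the steps counted for it are downhill, not uphill.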